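The bonds to be made and broken, by atom label, come straight off this drawing: `CC[C:4](/[CH:2]=[N:7]/c1ccc(Br)cc1)=[N+:8]=[N-:6]>>CC[c:4]1[cH:2][n:7](-c2ccc(Br)cc2)[n:6][n:8]1`. As drawn, from left to right, this step is a ring closure of an alpha-diazoimine to a 1,2,3-triazole.

Notes to self, reading left to right. The left side is one open-chain molecule, `CC[C:4](/[CH:2]=[N:7]/c1ccc(Br)cc1)=[N+:8]=[N-:6]`. Its diazo group runs C4, N8, N6, with the plus charge drawn on N8 and the minus charge on the terminal N6. C4 is bonded to C2, and C2 carries the imine double bond to N7. The right side is also one molecule, `CC[c:4]1[cH:2][n:7](-c2ccc(Br)cc2)[n:6][n:8]1`, a triazole with a ring of five atoms and no formal charges. The two sides are isomers: same atoms, one molecule each. New on the product side is N7-N6, which closes the ring between the imine nitrogen and the terminal diazo nitrogen. Nothing breaks as drawn: no connection between labelled atoms is gone. Write the ring with localised bonds and C2-C4 rises to a double bond, while N7-C2 and C4-N8 each drop to a single bond. At the reacting atoms, C4 bears an ethyl group, C2 a hydrogen and N7 a para-bromophenyl group.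

The geometries, the harmonic frequencies and the energies all come from one level, B3LYP-D3(BJ)/def2-SVP in the gas phase; a reaction energy here is the product side's energy less the reactant side's, taken between the minima at the two ends of the path; throughout this class one molecule becomes another; free energies are for ideal gases at 298.15 K, each species at 1 atm; the entropy term of a correction is minus that temperature times the change of entropy, so a loss of entropy gives it a plus sign. This step has an electronic reaction energy of -19.9 kcal/mol; in free energy it stands at -16.2 kcal/mol: a correction of +3.7 kcal/mol. This correction is made of +1.2 kcal/mol in zero-point energy and thermal enthalpy and +2.5 kcal/mol in the entropy term. Across all classes, over 676 computed steps in which one molecule becomes another (none larger than 25 non-hydrogen atoms), the median of the corrections is +0.7 kcal/mol and four in five fall between -1.7 kcal/mol and +3.7 kcal/mol; for any such step of a class not counted here the rule by the count of molecules lets the electronic reaction energy stand as the estimate; margin 3.7 kcal/mol. For the 39 steps counted in this class alone the correction has a median of +3.4 kcal/mol and spans +2.9 kcal/mol to +3.9 kcal/mol in four cases of five; this step's own correction lies inside that range. The reaction energy in free energy of a further step of this class is estimated as its electronic reaction energy plus 3.4 kcal/mol, the margin being 0.5 kcal/mol, which is that range's greatest distance from the median and holds at least four in five of the counted corrections; what the margin covers is the correction's spread, not the error of a reaction energy. This step by the count of molecules: -19.9 kcal/mol unchanged, against -16.2 kcal/mol from the calculation, a gap of 3.7 kcal/mol, inside the count's margin of 3.7 kcal/mol. With the class known, -19.9 kcal/mol plus 3.4 kcal/mol comes to -16.5 kcal/mol, which leaves 0.3 kcal/mol to the computed -16.2 kcal/mol, inside the class's margin of 0.5 kcal/mol; on this step the class's rule is the closer of the two.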